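A: The forecaster could see the two drawn sides, the list of bonds that change, and the method and medium. It saw no geometry of the saddle point and no energy. The reactant is `C=[CH:8][CH2:6][C:5](C)(C)[NH:9]O`, and the products are `C[C:5](C)=[CH2:6]` and `C=[CH:8][NH:9]O`.

B: Then let us read the drawing ourselves. What changes?

A: In the reactant N9 is bonded to C5, which bears two methyl groups, and C6 sits between C5 and C8. In the products N9-C8 is a new bond. C6-C8 breaks, and C5-N9 breaks. C5-C6 rises to a double bond. The reacting atoms C5, C6, C8 and N9 form a ring of four atoms at the transition state. The terminal double bond on C8 is drawn the same on both sides.

B: What did the forecaster make of that ring?

A: The forecaster reasoned that an exchange of two single bonds in a four-membered ring has no help from orbital symmetry. It thought that C6-C8 would stretch a long distance while the nitrogen would only begin to reach C8. The forecaster argued that the two methyl groups on C5 should support whatever character builds there as C5-N9 loosens. It expected both breaking bonds to be very long at the saddle point, with C6-C8 expected to be the longer of the two.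

B: And the position of the transition state, and the height?

A: The forecaster expected a late transition state. It reasoned that two strong single bonds would be traded for one single bond and one pi bond, so it expected a high barrier.

B: Now the geometry of the saddle point.

A: The calculation gives 1.49 Å for N9-C8 and 2.11 Å for C6-C8 and 1.58 Å for C5-N9 at the transition state.

B: Lengths alone say little on how much bonding is left. What is meant by bond order here?

A: A word on the terms: by bond order is meant the Wiberg bond order in the IAO basis, by charge the IAO charge, at B3LYP-D3(BJ)/def2-SVP on the data set's geometries. The calculation gives N9-C8 with a bond order of 0.91 at the transition state, C6-C8 with a bond order of 0.44 and C5-N9 with a bond order of 0.78. On the two breaking bonds: the bond order of C6-C8 at the transition state, 0.44, is smaller than that of C5-N9, 0.78.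

B: How far has each bond come?

A: In shares of the change: N9-C8 stands at 80% of its change in bond order at the transition state, and C6-C8 stands at 58% of its change in bond order. N9-C8 has thus come further than the forecaster expected when it guessed that the nitrogen would only begin to reach C8. For the bond from nitrogen to the tertiary carbon, C5-N9 stands at 20% of its change in bond order. On the average, the three forming and breaking bonds have made 53% of their change in bond order on average. The calculation also gives a synchronicity of 0.69 at the transition state.

B: Where does the charge sit in the ring?

A: The calculation finds C6 with a charge of -0.48 e at the transition state and C5 with a charge of 0.16 e.

B: Before any energy, say how the energies are counted and whose they are.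

A: The convention: barriers are counted from the reactant as the data set optimised it on its own; unless something else is named they are given in electronic energy, in the gas phase, at B3LYP-D3/TZVP. The RGD1 data set reports no path followed from this saddle point at a DFT level; it assigned the saddle point to this reaction with a trained classifier; the energies, at B3LYP-D3/TZVP, are the set's own, and the bond orders and charges are ours, at B3LYP-D3(BJ)/def2-SVP on the set's geometries.

B: How high is the saddle point?

A: The calculation gives a barrier of 74.1 kcal/mol in electronic energy at B3LYP-D3/TZVP in the gas phase (above the reactant as the data set optimised it on its own). For the two sides it gives a 19.2 kcal/mol reaction energy in electronic energy at B3LYP-D3/TZVP in the gas phase (between the molecules of the two sides, each as the data set optimised it on its own). For the back reaction it gives a 54.9 kcal/mol reverse barrier in electronic energy at B3LYP-D3/TZVP in the gas phase (above the separate products, each as the data set optimised it on its own).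

B: Then item by item. The carbon-carbon bond?

A: On C6-C8: the blind forecast of 2.20 Å for C6-C8 at the transition state was 0.09 Å too long, which counts as a hit.

B: The bond from nitrogen to C5?

A: On C5-N9: the forecast of 2.05 Å for C5-N9 was 0.47 Å too long.

B: The position of the saddle point?

A: On that: the blind forecast that the transition state would be late does not hold: the saddle point is central.

B: And the barrier?

A: On the height: the blind forecast of 62.0 kcal/mol for the barrier in electronic energy at B3LYP-D3/TZVP in the gas phase (above the reactant as the data set optimised it on its own) was 12.1 kcal/mol too low.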